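A: Bonds to make and break, in `C/[CH:9]=[CH:3]/[N-:2][N+:4]#[C:5]c1ccco1>>C[C@H:9]1[CH:3]=[N:2][N:4]=[C:5]1c1ccco1`: C5-C9 is the one new bond, and none breaks as drawn.

B: And the bonds that stay but change?

A: N2-C3 rises to a double bond. C3-C9 drops to a single bond. C5-N4 goes from triple to double. N2-N4 is drawn single on both sides.

B: What are we looking at, then?

A: As drawn, from left to right, this step is a 1,5-electrocyclisation of an N-vinyl nitrile imine.

B: What sits on the two carbons that have to meet?

A: C9 carries the methyl group and a hydrogen, and C5 carries the furan ring. The chain between them runs through C3, N2 and N4, with a negative formal charge on N2 and a positive one on N4. The product holds a five-membered ring.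

B: How close are the two ends at the saddle point?

A: The optimised structure has C5-C9 measuring 2.40 Å at the transition state, to set beside C5-C9 measuring 1.51 Å at the product end of the path.

B: How far has each bond come there? Do the other bonds move with the new one?

A: By bond order is meant the Wiberg bond order in the IAO basis, by charge the IAO charge, at B3LYP-D3(BJ)/def2-SVP. The new bond shows a bond order of 0.31 for C5-C9 at the transition state, and C5-C9 stands at 25% of its change in bond order. Along the chain the calculation has a bond order of 1.35 for N2-C3 and a bond order of 1.53 for C3-C9. The two bonds around N4 show a bond order of 1.86 for C5-N4 and a bond order of 1.38 for N2-N4.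

B: Does charge shift onto either carbon on the way there?

A: Take C5, with -0.04 e on C5 at the reactant end of the path and -0.01 e on C5 at the transition state. For C9 there is -0.17 e on C9 at the reactant end of the path and -0.17 e on C9 at the transition state.

B: Where does that put the saddle point between the two ends?

A: The saddle point is early.

B: Does anything stop on the way, or is there a single passage from the open chain to the ring?

A: The path runs in one stage.

B: Now the energy. How high is the climb?

A: Energies are given in electronic energy at ωB97M-V/def2-TZVP//B3LYP-D3(BJ)/def2-SVP in the gas phase and a barrier is counted from the minimum at the reactant end of the path, unless something else is named. The ring closure costs a barrier that comes to 11.8 kcal/mol above the minimum at the reactant end of the path, in electronic energy at ωB97M-V/def2-TZVP//B3LYP-D3(BJ)/def2-SVP in the gas phase.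

B: What happens to that climb in a continuum of acetonitrile?

A: Going from the gas phase to a conductor-like polarizable continuum model of acetonitrile at B3LYP-D3(BJ)/def2-SVP, in electronic energy, lowers the barrier, counted from the minimum at the reactant end of the path, by 2.3 kcal/mol.

B: And where does the step end?

A: It ends at `C[C@H]1C=NN=C1c1ccco1`, with a -49.8 kcal/mol reaction energy between the minima at the two ends of the path, in electronic energy at ωB97M-V/def2-TZVP//B3LYP-D3(BJ)/def2-SVP in the gas phase.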